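`COC(=O)[C:1]1=[C:5](c2ccco2)[CH2:7][S:4](=O)(=O)[CH2:6]1`

This case concerns a five-membered ring that holds one sulfur atom, S4, and four carbon atoms. Going round the ring from S4, one meets the methylene carbon C7, then C5, then C1, then the methylene carbon C6, which closes back to S4. As drawn, C5 and C1 share the ring's double bond. C5 carries a furan ring, attached through the carbon next to the furan oxygen, and C1 carries the methyl ester group. S4 carries two oxygen atoms. The two sides of the ring thus differ: C7 lies next to the carbon with the furan ring, and C6 lies next to the carbon with the ester group.

The step as drawn is `COC(=O)[C:1]1=[C:5](c2ccco2)[CH2:7][S:4](=O)(=O)[CH2:6]1>>COC(=O)[C:1]([C:5](c1ccco1)=[CH2:7])=[CH2:6].O=[S:4]=O`. As drawn, from left to right, this step is a cheletropic loss of sulfur dioxide from a 3-sulfolene to a diene.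

Two bonds break, C7-S4 and C6-S4. In the same step C5-C1 drops to a single bond. C7-C5 rises to a double bond, and C1-C6 rises to a double bond. C6 and C7 are the methylene ends of the drawn diene, with the ester group on C1 and the furan ring on C5. Both oxygen atoms stay on S4 in the separate small molecule, and the ester group and the furan ring keep their drawn connections. What remains open is the course of the energy along this change: where the transition state lies, and how high it stands.

What follows is electronic energy at B3LYP-D3(BJ)/def2-SVP in the gas phase wherever nothing else is named, with each barrier counted from the minimum at the reactant end of the path. By bond order is meant the Wiberg bond order in the IAO basis, by charge the IAO charge. The path has a single stage.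

The bonds to watch along the path are C7-S4 and C6-S4, each of which joins S4 to a methylene carbon. 25% into the stretch of the path in which the bonds change, the electronic energy at B3LYP-D3(BJ)/def2-SVP in the gas phase stands at 12.8 kcal/mol above the minimum at the reactant end of the path; C7-S4 is 1.91 Å long (bond order 0.67), C6-S4 is 2.09 Å long (0.57).

Where, on the way of C7-S4 and C6-S4, does the transition state lie? The transition state comes at 54% of the stretch of the path in which the bonds change, and judged by how far the bond changes have come, the transition state is central.

How high does that point stand above the ring with S4 still in it? The calculation finds a barrier of 20.9 kcal/mol in electronic energy above the minimum at the reactant end of the path at B3LYP-D3(BJ)/def2-SVP in the gas phase, and beside it stands a barrier of 34.4 kcal/mol in electronic energy above the minimum at the reactant end of the path at ωB97M-V/def2-TZVP//B3LYP-D3(BJ)/def2-SVP in the gas phase.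

Now look again at C7-S4 and C6-S4 in the computed path. 54% into the stretch of the path in which the bonds change, the electronic energy at B3LYP-D3(BJ)/def2-SVP in the gas phase stands at 20.9 kcal/mol above the minimum at the reactant end of the path; C7-S4 is 2.15 Å long (bond order 0.44), C6-S4 is 2.47 Å long (0.27).

At 54% of that stretch the path is not yet at its end: the energy there lies 19.8 kcal/mol above the minimum at the product end of the path. The step carries a 1.1 kcal/mol reaction energy in electronic energy between the minima at the two ends of the path at B3LYP-D3(BJ)/def2-SVP in the gas phase. With the geometries unchanged, a better level, ωB97M-V/def2-TZVP, gives this step a reaction energy of +13.6 kcal/mol.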